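`[CH2:7]=[N+:2]=[N-:3].COC(OC)[CH:8]=[C:4](C)C`

Exam question: how far does the barrier of this step differ from level to level when the structures stay those of a single optimisation?

The bonds change in a ring of five atoms at the saddle point, C7, N2, N3, C4 and C8, in the reaction `[CH2:7]=[N+:2]=[N-:3].COC(OC)[CH:8]=[C:4](C)C>>COC(OC)[C@@H:8]1[CH2:7][N:2]=[N:3][C:4]1(C)C`. As drawn, from left to right, this step is a 1,3-dipolar cycloaddition of a diazo compound to an alkene. In `[CH2:7]=[N+:2]=[N-:3]` the carbon C7 carries two hydrogens and stands at one end of a chain of three atoms, with N3 at the other end and N2 in the middle. N2 bears the formal positive charge and N3 the formal negative charge. In `COC(OC)[CH:8]=[C:4](C)C` the double bond joins C8 and C4; C8 also carries the carbon with two methoxy groups, and C4 carries two methyl groups. Two bonds form: C7-C8 and N3-C4. C8-C4 drops to a single bond, and C7-N2 drops to a single bond. The product `COC(OC)[C@@H:8]1[CH2:7][N:2]=[N:3][C:4]1(C)C` has a double bond between N2 and N3, with C4 bearing its two methyl groups and C8 bearing the carbon with the two methoxy groups.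

The saddle point and the minima on both sides were optimised at B3LYP-D3(BJ)/def2-SVP, and every other level here is a single point on those structures. Three questions stand open. What does each further level do to the barrier? How high is the barrier at each level? What is the reaction energy at each level?

Unless something else is named, an energy here is an electronic energy at B3LYP-D3(BJ)/def2-SVP in the gas phase and a barrier is counted from the separated molecules. The shifts come level by level. From B3LYP-D3(BJ)/def2-SVP to PBE0-D3(BJ)/def2-SVP//B3LYP-D3(BJ)/def2-SVP the barrier, counted from the separated molecules, moves by 0.3 kcal/mol: the two values count as about the same; both barriers are in electronic energy in the gas phase. Next in line, from B3LYP-D3(BJ)/def2-SVP to M06-2X/6-31G(d)//B3LYP-D3(BJ)/def2-SVP the barrier, counted from the separated molecules, rises by 1.5 kcal/mol; both barriers are in electronic energy in the gas phase. Last, from B3LYP-D3(BJ)/def2-SVP to ωB97X-D/def2-TZVP//B3LYP-D3(BJ)/def2-SVP the barrier, counted from the separated molecules, rises by 6.2 kcal/mol; both barriers are in electronic energy in the gas phase.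

Now the barriers themselves, in the same sequence. Closing the ring meets a barrier of 13.8 kcal/mol above the separated molecules, in electronic energy at B3LYP-D3(BJ)/def2-SVP in the gas phase. The first single point assigns the saddle point a barrier of 13.5 kcal/mol above the separated molecules, in electronic energy at PBE0-D3(BJ)/def2-SVP//B3LYP-D3(BJ)/def2-SVP in the gas phase. The second assigns it a barrier of 15.3 kcal/mol above the separated molecules, in electronic energy at M06-2X/6-31G(d)//B3LYP-D3(BJ)/def2-SVP in the gas phase. The third assigns it a barrier of 20.0 kcal/mol above the separated molecules, in electronic energy at ωB97X-D/def2-TZVP//B3LYP-D3(BJ)/def2-SVP in the gas phase.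

Now the reaction energies, in that sequence again. The step from the two reactants to the ring carries a -34.6 kcal/mol reaction energy between the separate, relaxed molecules of the two sides, in electronic energy at B3LYP-D3(BJ)/def2-SVP in the gas phase. The first single point gives a -42.6 kcal/mol reaction energy between the separate, relaxed molecules of the two sides, in electronic energy at PBE0-D3(BJ)/def2-SVP//B3LYP-D3(BJ)/def2-SVP in the gas phase. Then comes a -44.5 kcal/mol reaction energy between the separate, relaxed molecules of the two sides, in electronic energy at M06-2X/6-31G(d)//B3LYP-D3(BJ)/def2-SVP in the gas phase. The sequence closes with a -37.6 kcal/mol reaction energy between the separate, relaxed molecules of the two sides, in electronic energy at ωB97X-D/def2-TZVP//B3LYP-D3(BJ)/def2-SVP in the gas phase.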